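`C=C(C)[C:8]1=[C:6]([NH2:1])[NH:2]1`

Student: How much does the barrier of this ring opening move when the same saddle point is looked at with other levels of theory?

Tutor: Begin with the bonds. One bond has to go: N2-C6 breaks. No new bond is made between atoms that were apart. In the reactant `C=C(C)[C:8]1=[C:6]([NH2:1])[NH:2]1`, the atoms N2, C6 and C8 make up a small ring; C6 carries the amino nitrogen N1, and C8 carries the isopropenyl group. Once the ring is open, the drawing has to be rearranged around the cut. C8-C6 drops to a single bond. N2-C8 rises to a double bond, and C6-N1 rises to a double bond as well. The product `[H]/[N:2]=[C:8](\C(=C)C)[C-:6]=[NH2+:1]` is an open chain, drawn with a formal negative charge on C6 and a formal positive charge on N1. At the saddle point the reacting atoms form a ring of three atoms.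

Now the question of energy needs a convention. For what comes next, the level is B3LYP-D3(BJ)/def2-SVP in the gas phase and the energies are given in electronic energy, unless something else is named; a barrier is counted from the minimum at the reactant end of the path. The saddle point and the minima on both sides of it were optimised once, at that level, and each other level is a single point on those structures.

What is open, then? How high is the climb out of the reactant minimum? By how much does that number move when the level changes, and in which direction? What does the dispersion term contribute?

Take the dispersion term to begin with: at B3LYP-D3(BJ)/def2-SVP, in electronic energy, the D3(BJ) dispersion term moves the barrier, counted from the minimum at the reactant end of the path, by 0.3 kcal/mol, which counts as about the same.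

Next comes the change of level. According to the calculation, going from B3LYP-D3(BJ)/def2-SVP to M06-2X/def2-TZVP//B3LYP-D3(BJ)/def2-SVP, in electronic energy in the gas phase, raises the barrier, counted from the minimum at the reactant end of the path, by 3.8 kcal/mol. For the remaining level the calculation finds that going from B3LYP-D3(BJ)/def2-SVP to ωB97M-V/def2-TZVP//B3LYP-D3(BJ)/def2-SVP, in electronic energy in the gas phase, raises the barrier, counted from the minimum at the reactant end of the path, by 1.5 kcal/mol.

With the shifts told, the barriers themselves can stand side by side: in the calculation, the barrier in electronic energy above the minimum at the reactant end of the path in the gas phase, always with the saddle point and the minima on both sides as optimised at B3LYP-D3(BJ)/def2-SVP, comes to 12.9 kcal/mol at B3LYP-D3(BJ)/def2-SVP, 13.1 kcal/mol at B3LYP/def2-SVP, 16.7 kcal/mol at M06-2X/def2-TZVP and 14.4 kcal/mol at ωB97M-V/def2-TZVP.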